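Let us start with what is drawn. The first partner is `C[CH:3](N)[C:9](N)=[CH2:8]`, the second is ethylene, `[CH2:6]=[CH2:2]`. C3 carries a methyl group, an amino group and the hydrogen H3. Next to it sits C9, which bears a second amino group and is doubly bonded to the methylene end C8. Ethylene brings nothing but its two methylene carbons, C2 and C6.

Now the bookkeeping. C8-C2 forms, and C6-H3 forms. C3-H3 breaks. C8-C9 drops to a single bond, C2-C6 drops to a single bond, and C9-C3 rises to a double bond. The reacting atoms H3, C3, C9, C8, C2 and C6 make a ring of six atoms at the transition state, and the product is `C/[C:3](N)=[C:9](/N)[CH2:8][CH2:2][CH3:6]`, with a propyl chain on C9.

What would one expect from the structures alone? The forecaster reasoned that the amino group on C9 makes the ene part electron rich, so that its attack on ethylene should be easier than for a plain alkene. It reasoned that the amino and methyl groups on C3 weaken the bond to H3, which should make the hydrogen transfer cheaper. Against this, the forecaster argued that ethylene has no low-lying acceptor orbital, so the climb was expected to stay costly. Because the ene was thought to be nucleophilic, the forecaster expected the carbon-carbon contact to develop before the hydrogen leaves C3. The saddle point was expected to be central on the path, and the path was expected to run in a single stage, with no hidden intermediate region.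

Before we walk the path we fix two conventions. On energies, what follows is electronic energy at B3LYP-D3(BJ)/def2-SVP in the gas phase wherever nothing else is named, with each barrier counted from the complex of the two partners. On bonding, by bond order is meant the Wiberg bond order in the IAO basis, by charge the IAO charge.

We begin at the reactant end and look at where H3 stands between C3 and C6, and at the gap between C8 and C2: at 2% of the stretch of the path in which the bonds change the electronic energy at B3LYP-D3(BJ)/def2-SVP in the gas phase is 11.2 kcal/mol above the complex of the two partners, with C6-H3 at 2.01 Å (bond order 0.05), C8-C2 at 2.74 Å (0.05), C3-H3 at 1.11 Å (0.87).

Where is the top? For this climb the calculation gives a barrier in electronic energy above the complex of the two partners at B3LYP-D3(BJ)/def2-SVP in the gas phase that comes to 29.6 kcal/mol. On the same geometries we also have a barrier in electronic energy above the complex of the two partners at ωB97M-V/def2-TZVP//B3LYP-D3(BJ)/def2-SVP in the gas phase that comes to 36.5 kcal/mol. Concerning the height, the blind forecast of 28.0 kcal/mol for the barrier in electronic energy above the complex of the two partners at B3LYP-D3(BJ)/def2-SVP in the gas phase was 1.6 kcal/mol too low, which counts as a hit. As for the place of the summit, the transition state comes at 60% of the stretch of the path in which the bonds change. The blind forecast that the transition state would be central holds: judged by how far the bond changes have come, the transition state is central.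

Past the summit we look at the same three contacts again, above all at which carbon now keeps H3: at 76% of the stretch of the path in which the bonds change the electronic energy at B3LYP-D3(BJ)/def2-SVP in the gas phase is 15.6 kcal/mol above the complex of the two partners, with C6-H3 at 1.13 Å (bond order 0.81), C8-C2 at 1.99 Å (0.78), C3-H3 at 1.71 Å (0.13).

Do the bonds change one after the other? In the calculation, C8-C2 reaches half of its change at 61% of the stretch of the path in which the bonds change, and C3-H3 reaches half of its change at 62% of that stretch. For the sequence of these two, the blind forecast that C8-C2 would change before C3-H3 along the path stays open: the calculation does not settle it.

What remains is the profile of the path as a whole. The forecast that the path would run in one stage holds: the path has a single stage.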